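The cyanomethyl member: `[N-:1]=[N+:7]=[O:6].C/[CH:9]=[CH:2]/CC#N>>C[C@@H:9]1[O:6][N:7]=[N:1][C@H:2]1CC#N`

The propyl member: `[N-:1]=[N+:7]=[O:6].CCC/[CH:2]=[CH:9]/C>>CCC[C@@H:2]1[N:1]=[N:7][O:6][C@H:9]1C`

The pair shown is made of two reactions of a single class: each time, from left to right as drawn, a 1,3-dipolar cycloaddition of nitrous oxide to an alkene.

Same in the cyanomethyl member and the propyl member: the left-hand side holds two molecules, nitrous oxide, with N1 and O6 at its ends and N7 in the middle, and an open-chain alkene with its double bond between C2 and C9. The right-hand side is one molecule, a ring of five atoms: O6, N7, N1, C2, C9. Two bonds exist there that the left-hand side lacks, O6-C9 and N1-C2. O6-N7 drops to a single bond, and C9-C2 drops to a single bond too. The one changed group is the substituent on C2: a cyanomethyl group in the cyanomethyl member, a propyl group in the propyl member. On the left-hand side it stands directly on the alkene carbon C2; on the right-hand side it stands on the ring atom C2, next to N1 and C9.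

Gas phase and electronic energy are common to the four reaction energies; two reaction energies within 1.0 kcal/mol of each other are too close to call; otherwise the more negative one is named as the lower; at neither level is a structure relaxed again: reactants and products stand as optimised at B3LYP-D3(BJ)/def2-SVP; a reaction energy is, for both members, the difference between the separate, relaxed molecules of the two sides, left-hand side subtracted from right-hand side.

For the reaction energy at M06-2X/def2-TZVP the calculation returns -10.3 kcal/mol for the cyanomethyl member and -12.1 kcal/mol for the propyl member; the two differ by 1.8 kcal/mol, with the propyl member the lower.

At ωB97M-V/def2-TZVP the cyanomethyl member shows a reaction energy of -12.6 kcal/mol, the propyl member one of -14.3 kcal/mol; the propyl member's reaction energy is the lower of the two, by 1.7 kcal/mol.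

The propyl member's reaction energy less the cyanomethyl member's equals the energy of an exchange on paper, in which the propyl member's reaction runs forwards and the cyanomethyl member's backwards.

Putting ωB97M-V/def2-TZVP in place of M06-2X/def2-TZVP shifts the cyanomethyl member's reaction energy by -2.3 kcal/mol and the propyl member's by -2.2 kcal/mol; the difference was -1.8 kcal/mol and becomes -1.7 kcal/mol: a change of 0.1 kcal/mol.

For 245 counted pairs from 216 reactions of the class, the median shift of a reaction energy is 2.2 kcal/mol in size, the median change of a difference 0.2 kcal/mol; eight in ten differences change by 0.5 kcal/mol or less; for the 173 pairs that can be ranked at M06-2X/def2-TZVP, the ranking at ωB97M-V/def2-TZVP is the same in 167, reversed in none and too close to call in 6; the pairs counted for the class include this pair.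

Looking ahead to the next pair of this class, take the difference at ωB97M-V/def2-TZVP to be its value at M06-2X/def2-TZVP: within 0.5 kcal/mol of that value eight times out of ten; the lower member stays the lower in 167 of 173 pairs that can be ranked; one reaction energy alone shifts by 2.2 kcal/mol in the median, at least double the 0.2 kcal/mol of a difference; what is measured is the change of level, not the error of either level.

For this pair the rule is off by 0.1 kcal/mol, a miss within the 0.5 kcal/mol that covers eight pairs in ten; and the propyl member keeps the lower reaction energy from M06-2X/def2-TZVP to ωB97M-V/def2-TZVP.

How often such an estimate holds was counted on some computed cases of the class; for further cases it may hold less often.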